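`C[C:3]([CH3:10])=[C:5](C)[N-:4][N+:8]#[C:2]c1ccccc1`

C2 bears a phenyl group and C10 is a methyl carbon on C3 in the reaction `C[C:3]([CH3:10])=[C:5](C)[N-:4][N+:8]#[C:2]c1ccccc1>>C[C:3](=[CH2:10])/[C:5](C)=[N:4]\[N:8]=[CH:2]\c1ccccc1`. Along the chain of the reactant, C2 is bonded to N8, which carries the formal positive charge; N8 is bonded to N4, which carries the formal negative charge; and N4 is bonded to C5. C5 bears a methyl group of its own and is double-bonded to C3, and C3 holds a second methyl group beside C10. H10 is one of the three hydrogens on C10, and C2 holds no hydrogen in the reactant. The step drawn here, read from left to right, is a [1,6] shift of hydrogen from a methyl group, cis to the dipole on the far carbon of the vinyl group, to the nitrile carbon of an N-vinyl nitrile imine, giving an azine. This shift is one of two rival steps of this nitrile imine, and this calculation does not show it to beat the other, ring closure to a 4H-pyrazole.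

Comparing the two sides, H10-C10 breaks and H10-C2 forms. C10-C3 rises to a double bond, C5-N4 rises to a double bond, and C3-C5 drops to a single bond. N8-C2 is drawn as a triple bond on the left and as a double bond on the right. The formal charges on N4 and N8 are gone in the product, which is neutral at every atom as drawn.

This hydrogen move has one saddle point, but how many numbers belong to it? How high is it in bare electronic energy, where does it stand once vibrations enter, and what do the treatment of low modes and the standard state do to it? From which point on the path is it counted?

The setting, unless another is named: electronic energy, ωB97M-V/def2-TZVP//B3LYP-D3(BJ)/def2-SVP, the gas phase, with a barrier measured from the reactant at its lowest located minimum. The shift of H10 has a barrier of 23.1 kcal/mol above the reactant at its lowest located minimum, in electronic energy at ωB97M-V/def2-TZVP//B3LYP-D3(BJ)/def2-SVP in the gas phase. Zero-point energy brings a barrier of 20.5 kcal/mol above the reactant at its lowest located minimum, in electronic energy with zero-point energy at ωB97M-V/def2-TZVP//B3LYP-D3(BJ)/def2-SVP in the gas phase. Enthalpy brings a barrier of 19.5 kcal/mol above the reactant at its lowest located minimum, in enthalpy at ωB97M-V/def2-TZVP//B3LYP-D3(BJ)/def2-SVP in the gas phase. Harmonic free energy brings a barrier of 22.9 kcal/mol above the reactant at its lowest located minimum, in free energy (harmonic, 1 atm) at ωB97M-V/def2-TZVP//B3LYP-D3(BJ)/def2-SVP in the gas phase. The treatment of low modes after Grimme gives each vibration an entropy between that of a harmonic oscillator and that of a free rotor, closer to the rotor the softer the vibration, while zero-point energy and enthalpy stay harmonic. This treatment brings a barrier of 22.0 kcal/mol above the reactant at its lowest located minimum, in free energy (low modes after Grimme, 1 atm) at ωB97M-V/def2-TZVP//B3LYP-D3(BJ)/def2-SVP in the gas phase. At the other standard state, harmonic free energy gives a barrier of 22.9 kcal/mol above the reactant at its lowest located minimum, in free energy (harmonic, 1 M) at ωB97M-V/def2-TZVP//B3LYP-D3(BJ)/def2-SVP in the gas phase. With low modes after Grimme, the same standard state gives a barrier of 22.0 kcal/mol above the reactant at its lowest located minimum, in free energy (low modes after Grimme, 1 M) at ωB97M-V/def2-TZVP//B3LYP-D3(BJ)/def2-SVP in the gas phase.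

From where is the count taken? Each value so far has the same starting point, and a second one gives a barrier of 21.7 kcal/mol above the minimum at the reactant end of the path, in electronic energy at ωB97M-V/def2-TZVP//B3LYP-D3(BJ)/def2-SVP in the gas phase.

Where does the step lead? The step has a -31.1 kcal/mol reaction energy between the minima at the two ends of the path, in electronic energy at ωB97M-V/def2-TZVP//B3LYP-D3(BJ)/def2-SVP in the gas phase. It also has a -25.2 kcal/mol reaction energy between the minima at the two ends of the path, in electronic energy at B3LYP-D3(BJ)/def2-SVP in the gas phase.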